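`C[Si](C)(C)[N:1]=[N+:6]=[N-:2].N#C[CH:4]=[CH2:9]`

How far along its path does the saddle point of this step lie, and does that go with the rest of its class?

Let us begin with the ring of five reacting atoms at the saddle point, N1, N6, N2, C9 and C4, in which the bonds change, and find those atoms in the step as drawn: `C[Si](C)(C)[N:1]=[N+:6]=[N-:2].N#C[CH:4]=[CH2:9]>>C[Si](C)(C)[N:1]1[N:6]=[N:2][CH2:9][C@H:4]1C#N`. The step drawn here, read from left to right, is a 1,3-dipolar cycloaddition of an azide to an alkene.

Take the left-hand side one molecule at a time. The azide is a chain of three nitrogen atoms, N1, N6 and N2. N1 stands at one end of the chain and bears a trimethylsilyl group: a silicon atom with three methyl groups on it. N6 stands in the middle, has no substituent and carries the formal plus charge. N2 stands at the other end, also has no substituent and carries the formal minus charge.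

The alkene is acrylonitrile, with a double bond between C4 and C9. C4 bears a cyano group and one hydrogen. C9 is a methylene end with two hydrogens.

Now pair the two ends of the chain with the two ends of the alkene. N1, the nitrogen with silicon on it, joins C4, the carbon with the cyano group: N1-C4 is a new bond. N2, the bare end of the chain, joins the methylene end: N2-C9 is a new bond. Those are the two bonds that form, and no bond breaks outright. N1-N6 drops to a single bond, and C4-C9 drops to a single bond.

Then read the right-hand side. The product is a single molecule with a five-membered ring of three nitrogen atoms and two carbon atoms. Its ring runs from N1 through N6, N2, C9 and C4 back to N1. N6 and N2 are joined by a double bond as drawn, and the formal charges of the azide are gone. The trimethylsilyl group still sits on N1, and the cyano group still sits on C4, which is now a stereocentre with a defined configuration in the drawing.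

At B3LYP-D3(BJ)/def2-SVP in the gas phase: electronic energies, counted from the complex of the two partners; a bond's progress is the share made of its change in Wiberg bond order between the path's two ends. 21.4 kcal/mol is the barrier, -10.5 kcal/mol the reaction energy. The saddle point has N1-C4 at 2.12 Å (bond order 0.36) and N2-C9 at 1.98 Å (bond order 0.48). The 434 steps of its class, computed alike, have a median of 35% for how far the two forming bonds have come at the saddle point, and eight of ten lie between 26% and 39%; here it is 42% on the mean: this step lies over the upper end of that span. These steps split at their median reaction energy, -21.0 kcal/mol: the more downhill half has its saddle points at a median of 34%, the other half at 37%: in this class the bonds have come less far at the saddle points of the more downhill steps; this step is of the less downhill half. Its class beside two others computed alike, in the order of their median reaction energies; each gives that median and the median of how far the bonds have come at the saddle points: a 1,3-dipolar cycloaddition of an azide to an alkyne, 145 steps: -66.6 kcal/mol, 22%; this step's class, 434 steps: -21.0 kcal/mol, 35%; a cheletropic loss of sulfur dioxide from a 3-sulfolene to a diene, 408 steps: +1.1 kcal/mol, 54%. On a next step of this step's class allow for 9 points to either side of the class's median: eight of ten or more of its steps lie within that; less far the more downhill that next step is. At the more reliable ωB97M-V/def2-TZVP the median reaction energy for the cheletropic loss of sulfur dioxide from a 3-sulfolene to a diene would be about +14 kcal/mol in place of +1.1 kcal/mol.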